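On the board we have `N#Cc1ccc([N:6]=[N+:4]=[N-:3])cc1.N#C/[CH:2]=[CH:1]\C#N>>N#Cc1ccc([N:6]2[N:4]=[N:3][C@H:1](C#N)[C@@H:2]2C#N)cc1`, and in it N6-C2 and N3-C1 have to be made. No bond is drawn as breaking outright. N6-N4 drops to a single bond, C2-C1 drops to a single bond, and a ring of five atoms closes through N6, N4, N3, C1 and C2. N6 is the azide nitrogen that carries the aryl ring, N3 is the terminal nitrogen, and C1 and C2 are the two alkene carbons, each with its own cyano group.

Now we write the second azide beside the first: `N#Cc1ccc([N:6]=[N+:4]=[N-:3])cc1` and `COc1ccc([N:6]=[N+:4]=[N-:3])cc1`, both meeting the same alkene. The one difference is a group on the aryl ring, a cyano group in the 4-cyanophenyl member and a methoxy group in the 4-methoxyphenyl member. That ring stands on N6, an atom that gains a bond, and the varied group sits on the ring carbon para to N6. As drawn, the group is attached to none of the atoms that gain a bond. What does a group in that position do to the barrier? And what does it do to the bonds being made?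

Before any number, we fix our terms: the setting, unless another is named: electronic energy, ωB97M-V/def2-TZVP//B3LYP-D3(BJ)/def2-SVP, the gas phase, with a barrier measured from the separated molecules. For the barrier of this pair, going from the 4-methoxyphenyl member to the 4-cyanophenyl member raises the barrier in electronic energy above the separated molecules at ωB97M-V/def2-TZVP//B3LYP-D3(BJ)/def2-SVP in the gas phase by 3.4 kcal/mol, from 16.4 kcal/mol to 19.8 kcal/mol.

Next we turn to the two transition states, and one more convention goes on the board: by bond order is meant the Wiberg bond order in the IAO basis, by charge the IAO charge, at B3LYP-D3(BJ)/def2-SVP. N6 is the atom that carries the ring. The bond to ask about next is N6-C2: how far has it come? Then N3-C1, at the other end of the azide: how far has that one come, and how evenly do the two change? Setting the two saddle points side by side, the two members are about the same in the mean share of their change in bond order that the two forming bonds have made, the charge on N6, the charge on C2, the charge on C1 and the synchronicity, all at the transition state. Where does each saddle point stand along its path? In the calculation, the transition state is central in both members.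

What charge sits on N3, the terminal nitrogen that bonds to C1? The optimised structures carry N3 with a charge of -0.11 e at the transition state of the 4-cyanophenyl member and N3 with a charge of -0.13 e at the transition state of the 4-methoxyphenyl member.

Where does the step end, once the ring has closed? For the two products, the reaction energy in electronic energy between the separate, relaxed molecules of the two sides at ωB97M-V/def2-TZVP//B3LYP-D3(BJ)/def2-SVP in the gas phase for the 4-methoxyphenyl member, -20.6 kcal/mol, is lower than that for the 4-cyanophenyl member, -19.4 kcal/mol.

We close with the barrier pair once more, this time from the calculation that produced the geometries: the barrier in electronic energy above the separated molecules at B3LYP-D3(BJ)/def2-SVP in the gas phase for the 4-cyanophenyl member, 15.1 kcal/mol, is higher than that for the 4-methoxyphenyl member, 12.1 kcal/mol.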